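Groups at the reacting atoms, straight off the drawing: `C[C@H:2]([CH3:1])[S@:5](c1ccc(OC(F)(F)F)cc1)=[O:9]>>C[CH:2]=[CH2:1].FC(F)(F)Oc1ccc([S:5][OH:9])cc1`. The step drawn here, read from left to right, is a sulfoxide syn elimination.

The reactant `CC(C)[S@@](=O)c1ccc(OC(F)(F)F)cc1` is an aryl isopropyl sulfoxide. S5 is the sulfoxide sulfur: it bears O9 through a drawn double bond, C2 of the isopropyl group, and a benzene ring. That ring carries a trifluoromethoxy group para to S5. C2 is the methine carbon of the isopropyl group, so besides S5 it bears one hydrogen and two methyl groups. One of those methyl groups is labelled: its carbon is C1, and H1 is one of its three hydrogens. The other methyl group has no label. O9 bears no hydrogen in the reactant. Read along the drawn connections, the reacting atoms make a chain: H1, C1, C2, S5, O9. The two ends of that chain are the atoms that get joined.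

Three changes are drawn as bonds made or broken. H1-C1 breaks, C2-S5 breaks, and H1-O9 forms. C1-C2 rises to a double bond, and S5-O9 drops to a single bond. One molecule goes in and two come out: propene, `[CH2:1]=[CH:2]C`, and the sulfenic acid `[OH:9][S:5]c1ccc(OC(F)(F)F)cc1`. In the products C1 bears two hydrogens, C2 bears one hydrogen and the methyl group, and S5 bears the benzene ring and O9.

Gas phase, electronic energies, barriers from the reactant at its lowest located minimum; the geometries come from B3LYP-D3(BJ)/def2-SVP. The barrier of this step: 21.5 kcal/mol at B3LYP/def2-SVP; 22.3 kcal/mol at B3LYP-D3(BJ)/def2-SVP; the move, +0.8 kcal/mol. Over 65 steps of the class, computed alike, that change has a median of +0.7 kcal/mol; its middle eight tenths run from -0.3 kcal/mol to +1.4 kcal/mol: this step lies inside that span. The class moves by +0.7 kcal/mol in the median, by less than its allowance; on a single step the median may help or not; for a next step computed alike expect the barrier at B3LYP-D3(BJ)/def2-SVP within 1.0 kcal/mol of its barrier at B3LYP/def2-SVP plus the class's median: in the class itself that held for eight of ten or more of the steps. With nothing added this step's barriers at B3LYP/def2-SVP and at B3LYP-D3(BJ)/def2-SVP lie 0.8 kcal/mol apart; the sum with the median, 22.2 kcal/mol, is 0.1 kcal/mol off, within the allowance. This step belongs to the 65 steps counted. With the geometries unchanged, a better level, ωB97M-V/def2-TZVP, gives this step a barrier of 34.9 kcal/mol.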